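Faced with `N1/C(=N\[H])N[C:9](=[C:2]([C@@H]1c1ccccc1)[CH2:4])c1ccc(cc1)Cl.C([CH:7]=[CH2:1])#N>>c1cc([C:9]2N/C(=N/[H])N[C@@H](c3ccccc3)[C:2]=2[CH2:4][CH2:1][CH:7]C#N)ccc1Cl`, the forecaster thought the attacking radical far from simple. The substrate is a six-membered ring with two ring nitrogens, a phenyl group and a chlorophenyl group. The one bond drawn as new is C4-C1. It joins the methylene carbon of the substrate to the end carbon of the acrylonitrile, and the neighbouring C7 carries the cyano group.

In kind, the step is an addition of a carbon radical to an alkene bearing an acceptor group.

The forecaster reasoned that C4 was allylic, with the ring double bond between C2 and C9 next to it. The spin should also reach C9. The forecaster thought the chlorophenyl ring on that carbon and the lone pair of a ring nitrogen would take part in this spreading of the spin. A radical spread out like that should be considerably stabilized. Addition would give up that stabilization and gain only a radical on C7 stabilized by the cyano group. The forecaster concluded that the step would release only a moderate amount of energy. The climb should be harder than for a methyl or primary alkyl radical.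

Two effects were expected to offset this in part. The forecaster judged the radical to be nucleophilic and the acrylonitrile to be a good polar partner, and some charge transfer should ease the transition state. Attack at the unsubstituted C1 should carry only a small penalty. The forecaster reasoned that attraction between the bound partners would raise the barrier somewhat.

For the geometry, a stabilized radical should give a transition state somewhat later than a reactive alkyl radical would. The forecaster expected it to be early enough for the forming bond to stay long.

OrbMol v2 (a neural network potential) produced geometries and energies. The zero is the partners' complex, with gas-phase electronic energy.

The calculation arrives at a barrier of 14.0 kcal/mol. The blind guess of 14.0 kcal/mol for the barrier came out right to the printed digit. For the step as a whole there is a reaction energy that comes to -10.3 kcal/mol from start to end of the path. The barrier is counted from one arrangement and conformer of the partners, and a lower one is not ruled out.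

Now the bonds around the reacting carbons. On one side of the step stand C1-C7 at 1.33 Å at the reactant end of the path, C2-C4 at 1.37 Å at the path's reactant end and C9-C2 at 1.40 Å at the path's reactant end. On the other side stand C1-C7 at 1.49 Å at the path's end, C2-C4 at 1.50 Å at the product end and C9-C2 at 1.34 Å in the path's last minimum. The new bond appears there as C4-C1 at 1.55 Å in the path's last minimum. Between these two pictures lie C1-C7 at 1.37 Å at the transition state, C2-C4 at 1.42 Å at the transition state and C9-C2 at 1.37 Å at the saddle point. The forming bond in that picture shows C4-C1 of length 2.16 Å at the saddle point. The forecast of 2.24 Å for C4-C1 came out 0.08 Å too long. The potential aims to copy ωB97M-V in def2-TZVPD.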